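Read the reactant first: `CCC[N:2]([C:3](C)=O)/[C:7](C)=[N:6]/CC`. N2 carries three groups: a propyl chain, the amidine carbon C7, and an acetyl group joined through its carbonyl carbon C3. C3 bears a methyl group and the carbonyl oxygen. C7 bears a methyl group and is double-bonded to N6. N6 has two neighbours, C7 and an ethyl chain, and it carries no acyl group. The product is `CCC/[N:2]=[C:7](\C)[N:6](CC)[C:3](C)=O`. As drawn, from left to right, this step is a 1,3-shift of an acyl group between the two nitrogens of an amidine. N2 and N6 are both joined to C7, so C3 has to pass from one nitrogen to the other across that carbon. The bond C3-N6 forms, and C3-N2 breaks. N2-C7 rises to a double bond, and C7-N6 drops to a single bond. What is new in the product is the acetyl group on N6, which now bears the ethyl chain, C3 and C7 through single bonds, while N2 keeps the propyl chain and has its double bond to C7. Gas phase, electronic energies, barriers from the reactant at its lowest located minimum; the geometries come from B3LYP-D3(BJ)/def2-SVP. 29.0 kcal/mol at B3LYP-D3(BJ)/def2-SVP, 30.0 kcal/mol at B3LYP-D3(BJ)/def2-TZVP: this step's barrier moves by +1.0 kcal/mol between the two. Its class, 76 steps computed alike, has a median of +0.2 kcal/mol for that change, with eight of ten from -0.5 kcal/mol to +1.0 kcal/mol: this step lies at the upper edge of that span. In the median the class hardly moves, by +0.2 kcal/mol: what matters is the allowance; take the barrier at B3LYP-D3(BJ)/def2-SVP of a next step computed alike and add the median of its class; the barrier at B3LYP-D3(BJ)/def2-TZVP should lie within 0.8 kcal/mol of that: it held in eight of ten or more of these steps. With nothing added this step's barriers at B3LYP-D3(BJ)/def2-SVP and at B3LYP-D3(BJ)/def2-TZVP lie 1.0 kcal/mol apart; the class's median added gives a sum of 29.2 kcal/mol, 0.8 kcal/mol away: within the allowance. This step is one of the 76 steps counted.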